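Which bonds have to be made and broken, atom label by atom label, in `C[N@+:2](Cc1ccccc1)([CH2:4][C:9]#[CH:5])[O-:8]>>C[N:2](Cc1ccccc1)[O:8][CH:5]=[C:9]=[CH2:4]`? The step drawn here, read from left to right, is a [2,3] shift of propargylamine N-oxides to O-allenyl hydroxylamines. For my notes: C5-O8 is the new bond on the product side, and C4-N2 is gone. The left-hand molecule is a propargylamine N-oxide. N2 carries a formal plus charge and four substituents: a methyl group, a benzyl group, O8 and the methylene carbon C4. It is also a stereocentre as drawn. O8 is bonded to N2 alone and carries the formal minus charge. C4 is joined to C9, and C9 is triple-bonded to the terminal carbon C5, which has one hydrogen. The right-hand molecule is an O-allenyl hydroxylamine with no formal charges anywhere. N2 now has three substituents, with no stereo mark on it: the methyl group, the benzyl group and O8. O8 bridges N2 and C5. The chain C5, C9, C4 is an allene with C9 at its centre and C4 as a methylene end: C5-C9 is drawn double where it was triple, and C9-C4 is drawn double where it was single. All energies are electronic energies in the gas phase; by reaction energy is meant the difference between the reactant and the product, each at its lowest located minimum; both levels are run on one set of geometries, from B3LYP-D3(BJ)/def2-SVP. This step's reaction energy is -20.8 kcal/mol at B3LYP/def2-SVP and -17.6 kcal/mol at B3LYP-D3(BJ)/def2-SVP: a shift of +3.2 kcal/mol. Over 36 counted steps of this class, the median shift is +2.6 kcal/mol, with eight of ten between +0.5 kcal/mol and +3.1 kcal/mol; among those counted, this step lies over that span. On a further step of the class, its reaction energy at B3LYP/def2-SVP plus 2.6 kcal/mol stands for the one at B3LYP-D3(BJ)/def2-SVP, usually to within 2.1 kcal/mol, that span's farthest reach from its median; such a margin covers the move from one level to the other and says nothing of the error left at the second; in this class the margin exceeds half of the median shift (2.1 kcal/mol against 2.6 kcal/mol): eight of ten counted steps shift the same way, by anything from +0.5 kcal/mol to +3.1 kcal/mol, so the rule gives the direction rather than the size. This step by the rule: -20.8 kcal/mol plus 2.6 kcal/mol comes to -18.2 kcal/mol, against -17.6 kcal/mol at B3LYP-D3(BJ)/def2-SVP, a gap of 0.6 kcal/mol, inside the margin; taken over unchanged, the value at B3LYP/def2-SVP would lie 3.2 kcal/mol from the one at B3LYP-D3(BJ)/def2-SVP; since the margin is the span's longer side, a step beyond the end nearer the median can still lie inside it.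

How often such an estimate holds was counted on some computed cases of the class; for further cases it may hold less often.

This step's reaction energy is better taken from ωB97M-V/def2-TZVP, which on the same geometries gives -11.7 kcal/mol.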